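Let us start with what is on the board. One diazo compound is `COC(=O)[CH:5]=[N+:3]=[N-:2]`, the other is `CC(=O)[CH:5]=[N+:3]=[N-:2]`, and each meets the same alkyne, `C[C:8]#[C:7]Br`. Both carry a carbonyl group on the diazo carbon, C5: methoxycarbonyl in one member, acetyl in the other. On the alkyne, C8 bears the methyl group and C7 bears the bromine. Two bonds form, C5-C8 and N2-C7, and a five-membered ring closes through C5, N3, N2, C7 and C8. The one change we have made sits directly on an atom that gains a bond. Everything else on the board is common to the two members.

What would we say from the structures alone? The forecaster reasoned that the acetyl carbonyl would be the stronger acceptor on C5. The forecaster argued that the alkoxy oxygen of the methoxycarbonyl group would give its lone pair to the same carbonyl and blunt its pull. The forecaster expected the conjugation with the carbonyl to be largely lost in both members as C5 turns tetrahedral. It reasoned that the member with more to lose would pay more at the transition state. It thought that a diazo carbon left more nucleophilic by the ester should engage the alkyne more readily. The forecaster concluded that the methoxycarbonyl member would have the lower barrier, and it put a definite size on the gap.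

For the energies, the level is ωB97M-V/def2-TZVP//B3LYP-D3(BJ)/def2-SVP in the gas phase and the energies are given in electronic energy, unless something else is named; a barrier is counted from the separated molecules. The blind forecast that the methoxycarbonyl member would have the lower barrier does not hold: the barrier in electronic energy above the separated molecules at ωB97M-V/def2-TZVP//B3LYP-D3(BJ)/def2-SVP in the gas phase for the acetyl member, 19.6 kcal/mol, is lower than that for the methoxycarbonyl member, 20.7 kcal/mol. On the size of the gap, the blind forecast of 1.5 kcal/mol for the gap by which the methoxycarbonyl member would lie below the other, both barriers taken in electronic energy above the separated molecules at ωB97M-V/def2-TZVP//B3LYP-D3(BJ)/def2-SVP in the gas phase, came out 2.6 kcal/mol too large. Going from methoxycarbonyl to acetyl on C5, the barrier in electronic energy above the separated molecules at ωB97M-V/def2-TZVP//B3LYP-D3(BJ)/def2-SVP in the gas phase of the acetyl member lies 1.1 kcal/mol below that of the methoxycarbonyl member.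

Now we look at each transition state. The group stands on C5. The bonds to ask about are C5-C8, at that very atom, and then N2-C7, at the terminal nitrogen, along with the charges on the atoms that join up. For the reading of these, the charges are IAO charges and the bond orders are of Wiberg's kind, in the IAO basis, at B3LYP-D3(BJ)/def2-SVP. The two members are about the same in the C5-C8 distance, the N2-C7 distance, the charge on C5, the charge on N2, the charge on C8 and the charge on C7, all at the transition state. As for the place of the saddle point along the path, the transition state is early in both members.

Then come the products, `COC(=O)[C@@H]1N=NC(Br)=C1C` and `CC(=O)[C@@H]1N=NC(Br)=C1C`, where the step ends. For these two, the reaction energy in electronic energy between the separate, relaxed molecules of the two sides at ωB97M-V/def2-TZVP//B3LYP-D3(BJ)/def2-SVP in the gas phase for the methoxycarbonyl member, -52.1 kcal/mol, and that for the acetyl member, -53.0 kcal/mol, are about the same. The barriers can also be read where the structures were optimised, and there the barrier in electronic energy above the separated molecules at B3LYP-D3(BJ)/def2-SVP in the gas phase for the methoxycarbonyl member, 16.6 kcal/mol, and that for the acetyl member, 15.7 kcal/mol, are about the same.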